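Student: When someone quotes "the barrier" for this cycloaddition, which number do they mean?

Tutor: Start with the structures, `CC(=O)[CH:6]=[N+:9]=[N-:2].CC/[CH:4]=[CH:3]/C=O>>CC[C@H:4]1[N:2]=[N:9][C@@H:6](C(C)=O)[C@@H:3]1C=O`. In `CC(=O)[CH:6]=[N+:9]=[N-:2]` the carbon C6 carries an acetyl group and is joined to N9, which is joined to the terminal N2. In `CC/[CH:4]=[CH:3]/C=O` the carbon C3 carries the aldehyde group and C4 carries an ethyl group. Two bonds form: C6-C3 is a new bond, and N2-C4 is a new bond. C3-C4 drops to a single bond, and so does C6-N9. The reacting atoms make a ring of five atoms at the transition state, and the product `CC[C@H]1N=N[C@@H](C(C)=O)[C@@H]1C=O` holds a five-membered ring with acetyl, aldehyde and ethyl groups on three neighbouring carbons.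

How high is the saddle point, and how does the answer depend on what is counted? A convention comes before any number: unless something else is named, an energy here is an electronic energy at ωB97M-V/def2-TZVP on geometries from B3LYP-D3(BJ)/def2-SVP in the gas phase, and a barrier is counted from the separated molecules. With that settled, the calculation finds a barrier of 18.2 kcal/mol in electronic energy above the separated molecules at ωB97M-V/def2-TZVP//B3LYP-D3(BJ)/def2-SVP in the gas phase.

Now change the kind of energy and keep the saddle point. Including the vibrational ground state leads to a barrier of 19.8 kcal/mol in electronic energy with zero-point energy above the separated molecules at ωB97M-V/def2-TZVP//B3LYP-D3(BJ)/def2-SVP in the gas phase. The thermal terms come next, and going from electronic energy to enthalpy at B3LYP-D3(BJ)/def2-SVP in the gas phase moves the barrier, counted from the separated molecules, by 0.9 kcal/mol, which counts as about the same. The free energy of activation is the difference in Gibbs energy between the saddle point and the chosen starting point, with thermal and entropic terms at a stated temperature and standard state included. For this step the computed value is a barrier of 33.5 kcal/mol in free energy (harmonic, 1 atm) above the separated molecules at ωB97M-V/def2-TZVP//B3LYP-D3(BJ)/def2-SVP in the gas phase. What happens when the low modes are treated differently? That treatment yields a barrier of 33.8 kcal/mol in free energy (low modes after Grimme, 1 atm) above the separated molecules at ωB97M-V/def2-TZVP//B3LYP-D3(BJ)/def2-SVP in the gas phase. What does the standard state do? With the harmonic treatment again, the result is a barrier of 31.6 kcal/mol in free energy (harmonic, 1 M) above the separated molecules at ωB97M-V/def2-TZVP//B3LYP-D3(BJ)/def2-SVP in the gas phase.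

The second thing to vary is the level of theory, on unchanged geometries: keeping the structures of the saddle point and of the minima on both sides as B3LYP-D3(BJ)/def2-SVP gave them, the barrier in electronic energy above the separated molecules in the gas phase is 13.4 kcal/mol at B3LYP-D3(BJ)/def2-SVP, 20.0 kcal/mol at M06-2X/def2-TZVP, 12.3 kcal/mol at PBE0-D3(BJ)/def2-SVP, 20.6 kcal/mol at ωB97X-D/def2-TZVP and 18.2 kcal/mol at ωB97M-V/def2-TZVP. Seen against the geometry's own level, going from B3LYP-D3(BJ)/def2-SVP to M06-2X/def2-TZVP//B3LYP-D3(BJ)/def2-SVP, in electronic energy in the gas phase, raises the barrier, counted from the separated molecules, by 6.6 kcal/mol. Likewise, going from B3LYP-D3(BJ)/def2-SVP to ωB97X-D/def2-TZVP//B3LYP-D3(BJ)/def2-SVP, in electronic energy in the gas phase, raises the barrier, counted from the separated molecules, by 7.2 kcal/mol. Finally, going from B3LYP-D3(BJ)/def2-SVP to PBE0-D3(BJ)/def2-SVP//B3LYP-D3(BJ)/def2-SVP, in electronic energy in the gas phase, lowers the barrier, counted from the separated molecules, by 1.1 kcal/mol.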